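Take a good look at `COC[C:4](=[CH2:10])/[CH:7]=[CH:3]\[CH:6]=[CH:11]/[CH3:8]` and begin with what the drawing tells you. C8 is a methyl carbon at the tail of the chain, bonded to C11, and H8 is one of its hydrogens. Walk along from there: C11 is double-bonded to C6, C6 is singly bonded to C3, C3 is double-bonded to C7, and C7 is singly bonded to C4. C4 bears two groups, a methoxymethyl group and the methylene end C10. So you have three carbon-carbon double bonds in a row, each separated by one single bond, with a methyl group at one end of the chain and an ether-bearing carbon near the other.

Where can H8 go? You have two answers in front of you, both starting from this one molecule. One is the one-seven hydrogen shift to EZ-alkenes, `COC[C:4](=[CH2:10])/[CH:7]=[CH:3]\[CH:6]=[CH:11]/[CH3:8]>>COC/[C:4]([CH3:10])=[CH:7]/[CH:3]=[CH:6]\[CH:11]=[CH2:8]`. Here H8-C8 breaks and H8-C10 forms. C8-C11 rises to a double bond, C6-C3 rises to a double bond and C7-C4 rises to a double bond. C11-C6 drops to a single bond, C3-C7 drops to a single bond and C4-C10 drops to a single bond. In the product, `[CH2:8]=[CH:11]/[CH:6]=[CH:3]\[CH:7]=[C:4](/[CH3:10])COC`, C10 is a methyl group on C4 and C8 is a methylene end.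

The other is the one-five hydrogen shift to Z-alkene, `C=C(COC)/[CH:7]=[CH:3]\[CH:6]=[CH:11]/[CH3:8]>>C=C(COC)[CH2:7]/[CH:3]=[CH:6]\[CH:11]=[CH2:8]`. H8-C8 breaks here too, and this time H8-C7 forms. C8-C11 rises to a double bond and C6-C3 rises to a double bond. C11-C6 drops to a single bond and C3-C7 drops to a single bond. The product, `[CH2:8]=[CH:11]/[CH:6]=[CH:3]\[CH2:7]C(=C)COC`, has C7 as a saturated carbon between C3 and C4, and the methylene end C10 stays as it was drawn.

What would you forecast from the drawing alone? The forecaster reasoned that the chain would curl into the helical transition state that the one-seven shift needs. The forecaster reasoned that the one-five shift would demand a near-planar arrangement and a tight fold of the diene. The forecaster expected that growing conjugation would stabilize the one-seven transition state. The forecaster expected that the one-five transition state would carry a partial loss of delocalization. The forecaster expected that the one-seven shift would have the lower barrier, and it guessed a definite size for the gap.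

Energies are given in electronic energy at ωB97M-V/def2-TZVP//B3LYP-D3(BJ)/def2-SVP in the gas phase and a barrier is counted from the reactant at its lowest located minimum, unless something else is named. Now the two barriers. The blind forecast that the one-seven hydrogen shift to EZ-alkenes path would have the lower barrier holds: the barrier in electronic energy above the reactant at its lowest located minimum at ωB97M-V/def2-TZVP//B3LYP-D3(BJ)/def2-SVP in the gas phase on the one-five hydrogen shift to Z-alkene path, 39.3 kcal/mol, is higher than that on the one-seven hydrogen shift to EZ-alkenes path, 25.4 kcal/mol. The blind forecast of 10.0 kcal/mol for the gap by which the one-seven hydrogen shift to EZ-alkenes path would lie below the other, both barriers taken in electronic energy above the reactant at its lowest located minimum at ωB97M-V/def2-TZVP//B3LYP-D3(BJ)/def2-SVP in the gas phase, came out 3.9 kcal/mol too small.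

Put as a single gap, the barrier in electronic energy above the reactant at its lowest located minimum at ωB97M-V/def2-TZVP//B3LYP-D3(BJ)/def2-SVP in the gas phase of the one-five hydrogen shift to Z-alkene path lies 13.9 kcal/mol above that of the one-seven hydrogen shift to EZ-alkenes path. What does that mean for the fork? The one-seven hydrogen shift to EZ-alkenes path is favoured over the one-five hydrogen shift to Z-alkene path, of the paths computed. And the two ends of the paths? The reaction energy in electronic energy between the reactant and the product, each at its lowest located minimum at ωB97M-V/def2-TZVP//B3LYP-D3(BJ)/def2-SVP in the gas phase on the one-five hydrogen shift to Z-alkene path, 0.2 kcal/mol, is higher than that on the one-seven hydrogen shift to EZ-alkenes path, -3.7 kcal/mol.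

Now step inside the two transition states. Bond orders are Wiberg bond orders in the IAO basis and charges are IAO charges, at B3LYP-D3(BJ)/def2-SVP. How far has the hydrogen travelled? The transition state is central in both paths. At the transition state of the one-seven hydrogen shift to EZ-alkenes path, H8-C8 and H8-C10 are about equally far along, and at the transition state of the one-five hydrogen shift to Z-alkene path, H8-C8 and H8-C7 are about equally far along. Lay the two saddle points beside each other, and the two paths are about the same in the mean share of their change in bond order that the two forming and breaking bonds have made, the charge on H8, the charge on C8 and the synchronicity, all at the transition state.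

What differs is the carbon receiving H8. The one-seven path shows C10 with a charge of -0.34 e at the transition state of the one-seven hydrogen shift to EZ-alkenes path, and the one-five path shows C7 with a charge of -0.22 e at the transition state of the one-five hydrogen shift to Z-alkene path.

Finally, you can ask how far the gap hangs on the energy method. The barrier in electronic energy above the reactant at its lowest located minimum at B3LYP-D3(BJ)/def2-SVP in the gas phase on the one-five hydrogen shift to Z-alkene path, 38.3 kcal/mol, is higher than that on the one-seven hydrogen shift to EZ-alkenes path, 20.0 kcal/mol.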